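A: Start with the drawing: `C[C:2]([CH3:6])=[CH:10][C-:1](C)[N+:7]#[C:3]c1cccc(C#N)c1>>C[C:2](=[CH2:6])/[CH:10]=[C:1](C)\[N:7]=[CH:3]\c1cccc(C#N)c1`. C3, the nitrile carbon, bears an aryl ring with a cyano group on it, and N7 stands next to it with the formal plus charge. C1, on the other side of N7, bears a methyl group and the formal minus charge. C10 joins C1 to C2, and C2 carries two methyl groups, one of them C6.

B: And what moves from left to right?

A: H6 goes from C6 to C3. As drawn, from left to right, this step is a [1,6] shift of hydrogen from a methyl group, cis to the dipole on the far carbon of the vinyl group, to the nitrile carbon of a C-vinyl nitrile ylide, giving a 2-azatriene.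

B: Which bonds does that touch?

A: The H6-C6 bond breaks and the H6-C3 bond forms. C6-C2 rises to a double bond, C10-C1 rises to a double bond, and C2-C10 drops to a single bond. In the product, C6 is a methylene end and C3 bears the former H6 and the aryl ring.

B: That much the structures tell us. How high is the saddle point between the two ends, and how much does that number depend on the level?

A: Take the height first. Throughout, the level is ωB97M-V/def2-TZVP//B3LYP-D3(BJ)/def2-SVP in the gas phase, the energies are given in electronic energy and a barrier is counted from the reactant at its lowest located minimum, unless something else is named. For this step the calculation finds a barrier that comes to 14.7 kcal/mol above the reactant at its lowest located minimum, in electronic energy at ωB97M-V/def2-TZVP//B3LYP-D3(BJ)/def2-SVP in the gas phase.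

B: And with the geometries kept and the energies taken at other levels?

A: On the geometries optimised at B3LYP-D3(BJ)/def2-SVP, the saddle point's and those of the minima on both sides, the barrier in electronic energy above the reactant at its lowest located minimum in the gas phase comes to 10.6 kcal/mol at B3LYP-D3(BJ)/def2-SVP, 11.5 kcal/mol at B3LYP/6-31G(d), 11.1 kcal/mol at B3LYP-D3(BJ)/6-31G(d) and 14.7 kcal/mol at ωB97M-V/def2-TZVP.

B: Take the first value in that list as the reference. What does the next one do?

A: Set against B3LYP-D3(BJ)/def2-SVP, B3LYP/6-31G(d)//B3LYP-D3(BJ)/def2-SVP moves the barrier, counted from the reactant at its lowest located minimum, by 0.9 kcal/mol: the two values count as about the same; both barriers are in electronic energy in the gas phase.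

B: And the one after it?

A: Set against B3LYP-D3(BJ)/def2-SVP, B3LYP-D3(BJ)/6-31G(d)//B3LYP-D3(BJ)/def2-SVP moves the barrier, counted from the reactant at its lowest located minimum, by 0.5 kcal/mol: the two values count as about the same; both barriers are in electronic energy in the gas phase.

B: Where does the step lead, once the former H6 sits on C3?

A: The step shows a reaction energy of -24.6 kcal/mol between the minima at the two ends of the path, in electronic energy at ωB97M-V/def2-TZVP//B3LYP-D3(BJ)/def2-SVP in the gas phase. The path also shows a reaction energy of -19.8 kcal/mol between the minima at the two ends of the path, in electronic energy at B3LYP-D3(BJ)/def2-SVP in the gas phase.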